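Here is the molecule in front of you. `CN(C)c1c[cH:5][c:10](-[c:2]2[cH:6]c3c(C(=O)O[C@@H]4O[C@H](C(=O)O)[C@@H](O)[C@H](O)[C@H]4O)c[nH]c3c[c:9]2[Cl:4])[c:3]([O:7]C)n1`

Start at the far end, on the six-membered sugar ring with its ring oxygen, its carboxylic acid and its hydroxyl groups. The ring carbon bonded to two oxygens carries an ester, and you follow that ester's carbonyl carbon onto the five-membered ring of an indole, whose nitrogen bears a hydrogen. Cross the ring fusion into the six-membered half of the indole and you reach C2. From there a single bond, C2-C10, leads to a pyridine ring with a dimethylamino group beside its ring nitrogen. That bond is the moving part. What sits beside it? Around C2-C10, C9 bears a chlorine, C6 bears a hydrogen, C3 bears a methoxy group and C5 bears a hydrogen. And what happens when it turns? No bond forms or breaks: this is the passage of two joined aromatic rings through one plane. Going through the plane brings C9 past C5 and C6 past C3. Only this passage was computed, not the one that brings C9 past C3.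

A forecaster saw only this drawing and this motion, and began by judging this the easier of the passages, since the large groups stay on opposite edges instead of meeting. It took chlorine pressing on H5 as the main cost, a contact well inside comfortable distance in a flat geometry. It thought the methoxy edge milder, with the methyl turned toward the ring nitrogen, O7 facing H6, and a weak attraction offsetting part of the crowding. It granted a little help from conjugation recovered in the flat form, as the dimethylamino donor enriches the pyridine ring. It pictured the transition state easing its strain by splaying the outer bonds, stretching the central bond and twisting slightly, while the sugar ester and the indole nitrogen stayed spectators. For the start, it reasoned that chlorine and methoxy on opposite sides force a strong twist, held short of perpendicular by conjugation.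

Now turn to the calculation. Read each energy as a gas-phase electronic energy and each barrier as the height above the first minimum; a free energy is named as such. The numbers come from OrbMol v2, a neural network potential that learned from ωB97M-V/def2-TZVPD calculations; only one starting conformer was followed. Start and end differ by 0.3 kcal/mol in electronic energy and count as level, and in free energy the end lies at -0.2 kcal/mol against the start. What does the turn cost you? The path takes a climb of 10.6 kcal/mol in electronic energy to the saddle point, and the same saddle point costs 11.6 kcal/mol as a free energy of activation (298 K, low modes after Grimme). On the barrier the forecaster said 8.0 kcal/mol, which is 2.6 kcal/mol too low.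

How far does the bond swing? The twist about C2-C10 is about 50° before the turn, 1° at the saddle point and about 55° after the turn. On the twist at the start the forecaster said 58°, which is about 8° too wide. The torsion C9-C2-C10-C3 is 179° at the saddle point. What happens to the bond itself? C2-C10 goes from 1.48 Å before the turn to 1.50 Å at the saddle point and to 1.48 Å after the turn. The angle C6-C2-C10 keeps the value 119° from start to end.

Take the edge where C9 passes C5 at the saddle point. The nearest approach on that side is Cl4···H5 at 2.23 Å. Now cross to the edge where C6 passes C3. The nearest approach on that side is H6···O7 at 1.91 Å.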